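The reacting atoms of `Fc1cc[n:7][c:2]([N:1]=[N+:9]=[N-:3])c1>>Fc1cc[n:7]2[n:3][n:9][n:1][c:2]2c1` sit at one spot of a pyridine ring. C2 is the ring carbon that carries the azido group, and N7 is the ring nitrogen next to C2; N7 bears no substituent. The azido chain runs from N1, attached to C2, through N9 to the terminal N3, with a formal positive charge on N9 and a formal negative charge on N3. The remaining substituent is fluorine. It stands on the ring carbon across from N7, and one ring carbon bearing hydrogen separates that fluorinated carbon from C2, so fluorine sits on none of the reacting atoms. The other ring neighbour of N7 also bears hydrogen. As drawn, from left to right, this step is an azide-tetrazole ring closure.

Reactant and product contain the same atoms, and no second molecule takes part. The one new bond is N7-N3, and it forms between the terminal atom of the azido group and the ring nitrogen. No bond breaks as drawn. The chain atoms N1, N9 and N3 stay linked in their original sequence, and C2 keeps its link to N1, so the open chain becomes part of a ring. The product is bicyclic: a five-membered ring of four nitrogens and one carbon is fused to the six-membered ring. The two rings share the atoms N7 and C2. Read around the new ring, the atoms run N7, N3, N9, N1, C2 and back to N7. N7, without a substituent in the reactant, is bonded to three atoms in the product, one of them N3. The formal charges of the azido group are absent from the product as drawn, which carries none on any atom. In a Kekulé drawing of the product, C2-N1 rises to a double bond and N1-N9 drops to a single bond. N9-N3 is drawn as a double bond in the azido chain and as a ring bond in the product. The fluorine and the ring hydrogens keep their places throughout.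

A bond's progress is the share made of its change in Wiberg bond order from end to end of the path; the energies, electronic, in the gas phase, at B3LYP-D3(BJ)/def2-SVP, count from the minimum at the reactant end of the path. This step's barrier is 21.1 kcal/mol and its reaction energy +3.0 kcal/mol. The saddle point in numbers: N7-N3 1.97 Å (bond order 0.45). At the saddle point the forming bond has come 38% of its way; its class, 382 steps computed alike, has a median of 36%, with eight of ten from 23% to 39%: this step lies at the upper edge of that span, within a point of its end. Of these steps the half with a reaction energy of +0.9 kcal/mol or under has its saddle points at a median of 25%, the other half at 38%: in this class the bonds have come less far at the saddle points of the steps with the lower reaction energies; this step is of the half with the higher reaction energies. Beside two other classes computed alike, from the most downhill on, each with its median reaction energy and the median of how far the bonds have come at its saddle points: 158 steps of the kind a 1,3-dipolar cycloaddition of an azimine to an alkyne: -51.5 kcal/mol, 30%; 68 steps of the kind a [2+2] cycloaddition of two ketenes to a cyclobutane-1,3-dione: -27.8 kcal/mol, 39%; this step's own class, 382 steps: +0.9 kcal/mol, 36%. Within 13 points of the median of this step's class: there lie eight of ten or more of its steps, and so much a next step of the class has to allow for; less far the lower that next step's reaction energy. This step's reaction energy is better taken from ωB97M-V/def2-TZVP, which on the same geometries gives -2.6 kcal/mol. In electronic energy the step is therefore downhill, not uphill. At ωB97M-V/def2-TZVP the median reaction energy for this step's class would be about -5 kcal/mol in place of +0.9 kcal/mol, so over half of the steps counted for it are downhill, not uphill.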